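I start with what is drawn. The reactant is `N[CH:8]1[C:1](=O)[O:4][CH2:7]1`, a ring of four atoms: C8, C1, O4 and C7. C8 carries an amino group. C1 carries a carbonyl oxygen outside the ring and is joined to the ring oxygen O4. C7 is a methylene carbon between O4 and C8. The products are `N[CH:8]=[CH2:7]` and `O=[C:1]=[O:4]`.

Now the bookkeeping. C8-C1 breaks. C7-O4 breaks. C8-C7 rises to a double bond. C1-O4 rises to a double bond. No atoms that were unbonded become bonded. The four reacting atoms are the ring itself, and they make up the four-membered ring of the transition state.

What would one expect from this alone? The forecaster reasoned that only ring bonds break and nothing new joins, so it expected one saddle and a path in one stage. The forecaster judged the ring carbon-oxygen bond to be the weaker and more polarizable of the two. It reasoned that stretching this bond would give the carbonyl end carboxylate character, while positive charge would build at C7. It therefore expected C7-O4 to change before C8-C1. The forecaster thought that the amino group on C8 could not reach that charge directly through its lone pair. It expected the group to help the emerging double bond beyond the saddle more than the saddle itself. The barrier was therefore expected to be only slightly reduced by the substituent. The forecaster pictured the carbon-oxygen bond as already long at the saddle, and it pictured the carbon-carbon bond as just starting to stretch. It concluded that the transition state should be central.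

I need two conventions before I walk the path. On the bonds: by bond order is meant the Wiberg bond order in the IAO basis. On the energies: unless something else is named, an energy here is an electronic energy at B3LYP-D3(BJ)/def2-SVP in the gas phase, and a barrier is counted from the minimum at the reactant end of the path.

I go to the top region and look at the two breaking ring bonds. The calculation gives this much: at 50% of the stretch of the path in which the bonds change the electronic energy at B3LYP-D3(BJ)/def2-SVP in the gas phase is 41.0 kcal/mol above the minimum at the reactant end of the path, with C8-C1 at 1.80 Å (bond order 0.51), C7-O4 at 2.09 Å (0.24). Here, very near the saddle, C8-C1 has stretched further than the forecaster pictured. Where is the saddle itself? The transition state comes at 48% of the stretch of the path in which the bonds change. On its position: the blind forecast that the transition state would be central holds: judged by how far the bond changes have come, the transition state is central.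

How high is the climb? The calculation gives a 41.1 kcal/mol barrier in electronic energy above the minimum at the reactant end of the path at B3LYP-D3(BJ)/def2-SVP in the gas phase. The second treatment on the same geometry gives a 45.4 kcal/mol barrier in electronic energy above the minimum at the reactant end of the path at ωB97M-V/def2-TZVP//B3LYP-D3(BJ)/def2-SVP in the gas phase. On the height: the blind forecast of 37.0 kcal/mol for the barrier in electronic energy above the minimum at the reactant end of the path at B3LYP-D3(BJ)/def2-SVP in the gas phase came out 4.1 kcal/mol too low.

Next question: do the two bonds go one by one? For the carbon-oxygen bond, C7-O4 reaches half of its change at 38% of the stretch of the path in which the bonds change. For the carbon-carbon bond, C8-C1 reaches half of its change at 53% of that stretch. On the sequence: the blind forecast that C7-O4 would change before C8-C1 along the path has the numbers leaning its way: they put C7-O4 ahead, though not by enough on every measure for a firm call.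

Then I move on to the product end. What I want to see there is what remains of the two ring bonds, and where the energy stands. In the calculation, at 97% of the stretch of the path in which the bonds change the electronic energy at B3LYP-D3(BJ)/def2-SVP in the gas phase is 7.0 kcal/mol above the minimum at the reactant end of the path, with C8-C1 at 2.23 Å (bond order 0.08), C7-O4 at 2.34 Å (0.02).

One question is left, the shape of the whole path. On that: the blind forecast that the path would run in one stage holds: the path runs in one stage.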